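`C=[C:5](N)[CH:7](N)[C:6](C)=[O:4]`

Which atoms make up the ring in which the bonds change? At the saddle point of this step, the reacting atoms C5, C7, C6 and O4 form a ring of four atoms, in the reaction drawn here: `C=[C:5](N)[CH:7](N)[C:6](C)=[O:4]>>C=[C:5](N)[O:4]/[C:6](C)=[CH:7]/N`.

In this step a carbon-oxygen bond forms, a carbon-carbon bond breaks, a carbon-carbon single bond becomes a double bond and a carbon-oxygen double bond becomes a single bond; the steps of its class, steps that start from one molecule, taken from two public data sets and computed anew, all share this pattern of bonds between the same elements. Membership goes by the changing bonds and by which of them share an atom, not by what else the molecule bears; the largest member has 10 non-hydrogen atoms.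

What does the reactant hold at these atoms? It is one open-chain molecule, a ketone. C7 stands between C5 and C6 and bears an amino group and one hydrogen. C5 is an alkene carbon with an amino group of its own and a double bond to a methylene end. C6 is the carbonyl carbon, with a methyl group and a double bond to O4.

Which bonds change between these atoms? C5-C7 breaks and the new bond C5-O4 forms. C6-C7 rises to a double bond, and C6-O4 drops to a single bond.

What is new in the product? It is an open-chain ether in which O4 bridges C5 and C6. C5 now bears O4, its amino group and the methylene end. C6 bears O4, the methyl group and the double bond to C7. C7 bears its amino group, drawn trans to O4, and one hydrogen.

Measured from the minimum at the reactant end of the path, the two barriers share one level, B3LYP-D3(BJ)/def2-SVP in the gas phase, which also gave geometries and harmonic frequencies; in this class one molecule passes through the saddle point. To the electronic barrier is added the change in zero-point energy, the energy that a molecule's vibrations keep even at absolute zero. For this step the calculation gives 84.0 kcal/mol in electronic energy and 80.3 kcal/mol with zero-point energy: its correction is -3.7 kcal/mol.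

Counted over 244 of the class's steps, the correction has a median of -2.4 kcal/mol; the middle four fifths reach from -3.3 kcal/mol to -1.3 kcal/mol; the step told here lies under that range. To estimate a further step of this class, take 2.4 kcal/mol off its electronic barrier and expect to be within 1.1 kcal/mol, as for at least four in five counted steps. Applied here the rule yields 81.6 kcal/mol, the calculation 80.3 kcal/mol; that leaves 1.3 kcal/mol, which is outside the margin.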